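The groups that sit on and next to the reacting atoms can be read straight off the reaction as drawn, `[Cl:9][C:2][Cl:7].CC[C:5]#[C:1]C(C)=O>>CC[C:5]1=[C:1](C(C)=O)[C@@:2]1([Cl:9])[Cl:7]`. The step drawn here, read from left to right, is an addition of a singlet carbene to an alkyne (a cyclopropene forms).

One partner, `[Cl:9][C:2][Cl:7]`, is a single carbon atom, C2, that carries two chlorine atoms, Cl7 and Cl9, and nothing else. C2 therefore comes to the step with two neighbours, both of them chlorine, and with no hydrogen and no carbon substituent. The other partner, `CC[C:5]#[C:1]C(C)=O`, is an open chain of six carbon atoms with one oxygen atom, and C5 and C1 are the two carbons of its triple bond. These two atoms carry different groups. C5 bears an ethyl group, so the atom next to C5 is the methylene carbon of that group. C1 bears an acetyl group, so the atom next to C1 is a carbonyl carbon, and that carbon in turn holds the oxygen atom and a methyl group. Neither C5 nor C1 bears a hydrogen atom.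

Two bonds form in this step, and C2 is an end of each: C2-C5 is a new bond, and C2-C1 is a new bond. The atoms at their other ends differ, the one bearing the ethyl group and the other bearing the acetyl group. C5-C1 joins the same two atoms on both sides of the reaction, drawn triple in the alkyne and double in the product. No bond breaks as drawn, and the product holds every atom of the two partners.

The product, `CC[C:5]1=[C:1](C(C)=O)[C:2]1([Cl:9])[Cl:7]`, contains a three-membered ring. C1, C2 and C5 are its members. C2 now has four neighbours, namely Cl7, Cl9, C1 and C5, and its two chlorine atoms stay on it. C5 has three neighbours, C1, C2 and the methylene carbon, and C1 has three as well, C5, C2 and the carbonyl carbon. The ethyl and acetyl groups are drawn alike on both sides of the reaction, each on the atom that bore it in the alkyne.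

Counted from the complex of the two partners, the energies are electronic, at B3LYP-D3(BJ)/def2-SVP in the gas phase; how far a bond has come is measured by the share made of its change in Wiberg bond order from end to end of the path. The step has a barrier of 1.6 kcal/mol and a reaction energy of -66.2 kcal/mol. At the saddle point C2-C5 measures 2.28 Å (bond order 0.21) and C2-C1 measures 2.62 Å (bond order 0.17). The 45 steps of its class, computed alike, have a median of 26% for how far the two forming bonds have come at the saddle point, and eight of ten lie between 18% and 31%; here it is 16% on the mean: this step lies under the lower end of that span. Of these steps the half with a reaction energy of -66.8 kcal/mol or under has its saddle points at a median of 26%, the other half at 24%: in this class the two halves do not part clearly; this step is of the less downhill half. From class to class: of the 87 classes computed alike, the third whose median reaction energies are the most downhill (-107.9 kcal/mol to -31.5 kcal/mol) has its classes' saddle points at a median of 27%, the middle third 39%, the third at the uphill end (-9.5 kcal/mol to +39.7 kcal/mol) 51%; this step's class, at -66.8 kcal/mol, is of the first third; for related steps textbooks know this direction, the more downhill the earlier the saddle point, as the Hammond postulate.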